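`c1ccc([CH:4]=[N+:1]=[N-:2])cc1.FC(F)[C:5]#[CH:6]>>FC(F)[C:5]1=[CH:6][N:2]=[N:1][C@H:4]1c1ccccc1`

`CC(C)(C)[CH:4]=[N+:1]=[N-:2].FC(F)[C:5]#[CH:6]>>CC(C)(C)[C@H:4]1[N:1]=[N:2][CH:6]=[C:5]1C(F)F`

The two reactions shown share their class: either one, taken from left to right as drawn, is a 1,3-dipolar cycloaddition of a diazo compound to an alkyne.

The phenyl member and the tert-butyl member differ in the group on C4: a phenyl group in the phenyl member, a tert-butyl group in the tert-butyl member. The left-hand side of each reaction holds two molecules. One is the diazo compound, with the chain C4, N1, N2 joined by two double bonds, a positive formal charge on N1, a negative one on N2, and one hydrogen beside the varied group on C4. The other is the alkyne, with a triple bond between C5 and C6, a difluoromethyl group on C5 and a hydrogen on C6. The right-hand side of each reaction holds one molecule, a five-membered ring of C4, N1, N2, C6 and C5. Two bonds are new there, C4-C5 and N2-C6. C4-N1 drops to a single bond, C5-C6 is a double bond on this side, and the formal charges on N1 and N2 are gone. On the left-hand side the varied group sits directly on C4, an atom whose bonds change; on the right-hand side it sits on the same atom, now a ring carbon that also bears the new bond to C5.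

What is compared throughout is the electronic reaction energy in the gas phase; reactants and products keep the structures optimised at B3LYP-D3(BJ)/def2-SVP, at whichever level their energy is computed; right-hand side less left-hand side, taken between the separate, relaxed molecules of the two sides: that is either member's reaction energy; which member has the lower, that is the more negative, reaction energy is said only for differences above 1.0 kcal/mol.

The phenyl member has a reaction energy of -51.4 kcal/mol at M06-2X/def2-TZVP, the tert-butyl member one of -57.6 kcal/mol; the tert-butyl member's reaction energy is the lower of the two, by 6.2 kcal/mol.

At ωB97M-V/def2-TZVP the phenyl member shows a reaction energy of -56.8 kcal/mol, the tert-butyl member one of -62.2 kcal/mol; the two differ by 5.4 kcal/mol, with the tert-butyl member the lower.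

Subtracting the phenyl member's reaction energy from the tert-butyl member's gives the energy of a formal exchange: the tert-butyl member's reaction forwards, the phenyl member's backwards.

On going from M06-2X/def2-TZVP to ωB97M-V/def2-TZVP the reaction energy of the phenyl member shifts by -5.4 kcal/mol, the one of the tert-butyl member by -4.6 kcal/mol; the difference was -6.2 kcal/mol and becomes -5.4 kcal/mol: a change of 0.8 kcal/mol.

In this class, where 329 pairs of 315 reactions are counted, a reaction energy shifts by 5.1 kcal/mol in the median, a difference by 0.4 kcal/mol (sizes only); eight in ten differences change by 0.7 kcal/mol at most; a lower member is named at M06-2X/def2-TZVP in 261 pairs; at ωB97M-V/def2-TZVP that member stays lower in 254, gives way in none, and the call is too close in 7; that count includes this pair.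

If a further pair from the class is to be judged, the difference at ωB97M-V/def2-TZVP can be put equal to the one at M06-2X/def2-TZVP, a rule that is off by 0.7 kcal/mol or less eight times out of ten; the ranking is kept in 254 of 261 ranked pairs; the 0.4 kcal/mol of a difference compares with 5.1 kcal/mol for a reaction energy on its own: at least double; whether either level is right in itself, these counts do not say.

This pair's own difference changes by 0.8 kcal/mol between the two settings, outside the rule's 0.7 kcal/mol; the tert-butyl member stays the lower member, at M06-2X/def2-TZVP and at ωB97M-V/def2-TZVP.

How often such an estimate holds was counted on some computed cases of the class; for further cases it may hold less often.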